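Shown `CC(=O)[CH:1]=[N+:2]=[N-:5].CC(=O)N(C)C[C:7]#[CH:4]>>CC(=O)N(C)C[C:7]1=[CH:4][C@H:1](C(C)=O)[N:2]=[N:5]1`, the forecaster pictured one event in which the diazo carbon C1 and the terminal nitrogen N5 would add across the carbon-carbon triple bond. The step drawn here, read from left to right, is a 1,3-dipolar cycloaddition of a diazo compound to an alkyne. Partner A is `CC(=O)[CH:1]=[N+:2]=[N-:5]`, which bears C1, N2 and N5, and partner B is `[CH:4]#[C:7]CN(C)C(C)=O`, which bears C4 and C7.

The drawings settle a few things at once. C1 carries the acetyl group and is joined to N2, and N5 stands at the end of that chain of three atoms. C4 is the terminal carbon of the alkyne, and C7 carries the methylene arm that leads to the amide nitrogen. Two bonds form, C1-C4 and N5-C7, and the product holds a ring of five atoms: C1, C4, C7, N5 and N2. C1-N2 drops to a single bond, and the triple bond C4-C7 becomes a double bond.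

The forecaster reasoned that the acetyl group on C1 would draw electron density from the dipole and would lower its empty orbital. The forecaster judged that the amide nitrogen behind the methylene would be a weak donor and that the alkyne would be close to neutral. The pairing of orbitals should then be only moderately favourable. The forecaster expected a further cost as C1 pyramidalized and as the alkyne bent its substituents. The forecaster concluded that these points would fix a figure for the barrier above the complex of the two partners.

For the two new bonds, the forecaster reasoned that C4 would be the more accessible end of the alkyne and that the bond from C1 should be the more advanced. N5-C7 was thought to lag behind it. The forecaster argued that a weakly polarized terminal nitrogen would form its bond later and that the methylene amide arm would stand in the way at C7. The forecaster inferred a central transition state, with both distances still beyond their final bond lengths and the ring only partly closed.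

The calculation can now be taken item by item. The path runs in one stage. The setting, unless another is named: electronic energy with zero-point energy, M06-2X/def2-TZVP//B3LYP-D3(BJ)/def2-SVP, the gas phase, with a barrier measured from the complex of the two partners. The step as a whole carries a reaction energy that comes to -35.9 kcal/mol between the minima at the two ends of the path, in electronic energy with zero-point energy at M06-2X/def2-TZVP//B3LYP-D3(BJ)/def2-SVP in the gas phase. How high is the climb on the way there? One figure for it is a 13.3 kcal/mol barrier above the separated molecules, in electronic energy at B3LYP-D3(BJ)/def2-SVP in the gas phase. The figure for this discussion is a 24.4 kcal/mol barrier above the complex of the two partners, in electronic energy with zero-point energy at M06-2X/def2-TZVP//B3LYP-D3(BJ)/def2-SVP in the gas phase. The blind forecast of 20.0 kcal/mol for the barrier in electronic energy with zero-point energy above the complex of the two partners at M06-2X/def2-TZVP//B3LYP-D3(BJ)/def2-SVP in the gas phase lies 4.4 kcal/mol under the calculated value.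

The cost of reaching the saddle point can be divided between the partners: the electronic distortion energy of partner B at B3LYP-D3(BJ)/def2-SVP in the gas phase, 9.1 kcal/mol, is smaller than that of partner A, 20.7 kcal/mol. Set against this cost stands an electronic interaction energy of -16.4 kcal/mol between the two distorted partners at the transition state at B3LYP-D3(BJ)/def2-SVP in the gas phase. Between the frontier orbitals of the two partners, the gap from the HOMO of partner A to the LUMO of partner B at B3LYP-D3(BJ)/def2-SVP, 7.3 eV, is larger than the gap from the HOMO of partner B to the LUMO of partner A at B3LYP-D3(BJ)/def2-SVP, 4.6 eV. The charges are IAO charges and the bond orders are of Wiberg's kind, in the IAO basis, at B3LYP-D3(BJ)/def2-SVP. Across the forming ring, partner A has given up 0.06 e of charge at the transition state, and partner B has taken up 0.06 e of charge at the transition state.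

What does the saddle point look like? The reacting atoms form a ring of five atoms there, with the carbonyl of the acetyl group on C1 s-trans to the C1-N2 bond. The optimised structure has a C1-C4 distance of 2.19 Å at the transition state. The forecast of 2.25 Å for C1-C4 is 0.06 Å longer than the calculated value and counts as a hit. The second new bond stands at an N5-C7 distance of 2.27 Å. The forecast of 2.55 Å for N5-C7 is 0.28 Å longer than the calculated value. The product ring has a C1-C4 distance of 1.49 Å at the product end of the path and an N5-C7 distance of 1.43 Å.

How far have the bonds come? The two new ones show a bond order of 0.32 for C1-C4 at the transition state and a bond order of 0.27 for N5-C7. Among the bonds that the partners bring with them, the same structure has a bond order of 1.26 for C1-N2, a bond order of 2.52 for C4-C7 and a bond order of 2.29 for N2-N5. Expressed as progress, C1-C4 has covered 32% of the way to its product bond order, and N5-C7 has covered 25% of the way to its product bond order. The two forming bonds have made 28% of their change in bond order on average, with a synchronicity of 0.88 at the transition state. The blind forecast that the transition state would be central does not hold: this is an early transition state.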